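`Cl[C:6]#[N+:9][O-:3].COc1ccc(C[C:2]#[CH:4])cc1>>COc1ccc(C[c:2]2[c:6](Cl)[n:9][o:3][cH:4]2)cc1`

`[CH:6]#[N+:9][O-:3].COc1ccc(C[C:2]#[CH:4])cc1>>COc1ccc(C[c:2]2[cH:6][n:9][o:3][cH:4]2)cc1`

The pair shown is made of two reactions of a single class: each time, from left to right as drawn, a 1,3-dipolar cycloaddition of a nitrile oxide to an alkyne.

The single change between the two: the chloro member carries a chlorine atom on C6, the hydrogen member a hydrogen atom there. The left-hand side of each holds two separate molecules. One is the nitrile oxide, the chain C6, N9, O3, with a triple C6-N9 bond, a formal plus on N9 and a formal minus on O3. The other, the same in both members, is a terminal alkyne, with C2 and C4 joined by a triple bond; C4 carries hydrogen, and C2 carries a methylene linked to a para-methoxyphenyl ring. The right-hand side of each holds one neutral molecule with a five-membered ring, made of C2, C6, N9, O3 and C4 in that order. Two bonds form, C6-C2 and O3-C4, and the drawing shows no link between two atoms gone. What is gone is the pair of triple bonds: C6-N9 and C2-C4 are each drawn double in the ring. The formal charges on N9 and O3 are gone as well. The changed group sits directly on C6, an atom whose bonds change, on both sides: on the nitrile oxide carbon on the left, and on the ring carbon bonded to C2 and N9 on the right.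

The structures of reactants and products were optimised once, at B3LYP-D3(BJ)/def2-SVP, and both levels use them; neither the kind of energy nor the medium changes: each number is an electronic reaction energy in the gas phase; lower means further towards the negative; at 1.0 kcal/mol or less apart, two reaction energies are too close to call; right-hand side less left-hand side, taken between the separate, relaxed molecules of the two sides: that is either member's reaction energy.

The chloro member's reaction energy at B3LYP-D3(BJ)/def2-SVP amounts to -91.9 kcal/mol, the hydrogen member's to -81.3 kcal/mol: a difference of 10.6 kcal/mol, and the chloro member lies lower.

At ωB97M-V/def2-TZVP, -94.9 kcal/mol is computed as the reaction energy of the chloro member, -83.5 kcal/mol as that of the hydrogen member: the chloro member is lower in reaction energy by 11.4 kcal/mol.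

On paper, the hydrogen member's reaction forwards and the chloro member's backwards add up to an exchange, whose energy is the hydrogen member's reaction energy less the chloro member's.

Putting ωB97M-V/def2-TZVP in place of B3LYP-D3(BJ)/def2-SVP shifts the chloro member's reaction energy by -3.0 kcal/mol and the hydrogen member's by -2.2 kcal/mol; the difference between the two changes by 0.8 kcal/mol, from +10.6 kcal/mol to +11.4 kcal/mol.

The count for this class covers 245 pairs built from 172 reactions: this change of level shifts a reaction energy by 3.2 kcal/mol and the difference within a pair by 0.5 kcal/mol, median sizes; in eight pairs out of ten the difference changes by at most 1.1 kcal/mol; 156 pairs can be ranked at B3LYP-D3(BJ)/def2-SVP, and at ωB97M-V/def2-TZVP the ranking is unchanged in 135, reversed in none and lost, as too close, in 21; this pair is one of the pairs counted for the class.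

Given a further pair from this class, take the difference at ωB97M-V/def2-TZVP to be its value at B3LYP-D3(BJ)/def2-SVP: within 1.1 kcal/mol of that value eight times out of ten; the lower member stays the lower in 135 of 156 pairs that can be ranked; for a single reaction energy the median shift is 3.2 kcal/mol: at least twice a difference's 0.5 kcal/mol; whether either level is right in itself, these counts do not say.

This pair's own difference changes by 0.8 kcal/mol between the two settings, within the rule's 1.1 kcal/mol; the chloro member stays the lower member, at B3LYP-D3(BJ)/def2-SVP and at ωB97M-V/def2-TZVP.

How often such an estimate holds was counted on some computed cases of the class; for further cases it may hold less often.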